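`C[C:6]1=[C:4](c2ccc(C#N)cc2)[N:7](C)[C:1](=[O:5])[C:2]1=O`

Reading the drawing, a methyl group sits on N7, another methyl group sits on C6, and C4 carries a phenyl ring with a cyano group para to it: `C[C:6]1=[C:4](c2ccc(C#N)cc2)[N:7](C)[C:1](=[O:5])[C:2]1=O>>C[C:6](/[C:4](c1ccc(C#N)cc1)=[N:7]/C)=[C:2]=O.[C-:1]#[O+:5]`. As drawn, from left to right, this step is a loss of carbon monoxide from a pyrrole-2,3-dione to an imidoylketene. The reactant is a five-membered ring made of N7, C1, C2, C6 and C4. C1 is a carbonyl carbon with O5 as its oxygen, bonded to N7 on one side and to C2 on the other. C2 is a second carbonyl carbon, bonded to C1 and C6. C6 and C4 share the ring's carbon-carbon double bond, and N7 is bonded to C1, to C4 and to its methyl group. Two ring bonds break, N7-C1 and C1-C2, and these are both ring bonds of C1. C1-O5 rises to a triple bond, and C1 and O5 stand apart as carbon monoxide with no other neighbour. The other product is an open chain. N7-C4 rises to a double bond, with N7 now bearing C4 and its methyl group as an imine nitrogen. C6-C4 drops to a single bond. C2-C6 rises to a double bond, and C2 now has double bonds to C6 and to its oxygen, the ketene unit of the product, with C6 bearing C4, C2 and its methyl group. The two barriers are taken from the reactant at its lowest located minimum; one level serves throughout, B3LYP-D3(BJ)/def2-SVP in the gas phase, for geometries and harmonic frequencies too; in this class one molecule passes through the saddle point. At absolute zero the vibrations still hold energy, the zero-point energy; its change up to the saddle point corrects the electronic barrier. This step's barrier: 50.0 kcal/mol in electronic energy, 46.5 kcal/mol with zero-point energy; the correction is -3.5 kcal/mol. 220 steps of the class are counted: their median correction is -3.5 kcal/mol, and four of five run from -3.7 kcal/mol to -3.2 kcal/mol; this step's correction lies inside that range. The rule to carry over: electronic barrier less 3.5 kcal/mol gives the barrier with zero-point energy, within 0.3 kcal/mol for at least four in five counted steps. For this step the median correction gives 46.5 kcal/mol, the computed barrier 46.5 kcal/mol: a gap of 0.0 kcal/mol, inside the margin.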